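Start with what you can read off the drawing, `CC[C:5](CC)=[C:2]=O.CO[C:6]#[CH:4]>>CC[C:5]1(CC)[C:2](=O)[CH:4]=[C:6]1OC`. What sits at the reacting atoms? On the left, `CC[C:5](CC)=[C:2]=O` carries two ethyl groups on C5, and `CO[C:6]#[CH:4]` carries a methoxy group on C6 and one hydrogen on C4. On the right stands `CC[C:5]1(CC)[C:2](=O)[CH:4]=[C:6]1OC`.

The step drawn here, read from left to right, is a [2+2] cycloaddition of a ketene with an alkyne to a cyclobutenone.

Now take each molecule in turn. What does the ketene look like around its reacting atoms? C5 is joined to C2 by a double bond, and C2 is joined to its oxygen by a second double bond. And the alkyne? C4 and C6 share a triple bond, and the methoxy oxygen is attached to C6 by a single bond. What is the product, then? It is a cyclobutenone: one four-membered ring made of C5, C2, C4 and C6, with a ketone oxygen on C2. Which bonds are new on the product side? C5-C6 forms, and C2-C4 forms. Which are gone? As drawn, you will find none that breaks outright; the change on the old bonds is one of order. C5-C2 drops to a single bond. C4-C6 drops to a double bond, and you find that double bond inside the ring.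

Reaction energies are differences between the separate, relaxed molecules of the two sides; one set of geometries, optimised at B3LYP-D3(BJ)/def2-SVP, serves both levels; the comparison is of electronic energies in the gas phase. This step's reaction energy is -62.7 kcal/mol at B3LYP-D3(BJ)/def2-SVP and -55.2 kcal/mol at B3LYP-D3(BJ)/def2-TZVP: the reaction energy shifts by +7.5 kcal/mol. For this class (108 counted steps), the median shift is +7.3 kcal/mol, with eight of ten between +6.0 kcal/mol and +9.0 kcal/mol; this step is among those counted and lies inside that span. Given a further step of the class, add 7.3 kcal/mol to the value at B3LYP-D3(BJ)/def2-SVP, and the result estimates that step's reaction energy at B3LYP-D3(BJ)/def2-TZVP, give or take 1.7 kcal/mol (how far that span reaches from its median); it is the shift's spread that the margin measures: how near either level comes to the true value is another matter. For this step the rule yields -62.7 kcal/mol plus 7.3 kcal/mol, that is -55.4 kcal/mol; at B3LYP-D3(BJ)/def2-TZVP the calculation gives -55.2 kcal/mol, a gap of 0.2 kcal/mol, inside the margin; if the 7.3 kcal/mol is left out, the gap comes to 7.5 kcal/mol.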